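In `COC(=O)C[N+:5]([CH-:3][CH:7]=[CH2:8])=[CH2:6]>>COC(=O)C[N:5]1[CH:3]=[CH:7][CH2:8][CH2:6]1`, the bond to be made is C6-C8, and no atom loses a partner. As drawn, from left to right, this step is a 1,5-electrocyclisation of a C-vinyl azomethine ylide.

What is the molecule on the left? It is an open chain with two formal charges: N5 is positive and C3 is negative. N5 holds C6, a methylene end, by a double bond, and it holds C3 by a single bond. Its third partner is a methylene carbon that carries the methyl ester group. C3 bears one hydrogen and is joined to C7, and C7 is joined by a double bond to C8, the other methylene end.

What is the molecule on the right? It is a neutral five-membered ring of N5, C3, C7, C8 and C6, with the ester side chain on N5 outside the ring.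

Which other bonds change as drawn? C3-C7 rises to a double bond. N5-C6 drops to a single bond, and C7-C8 drops to a single bond.

What sits at the two carbons that join? C6 and C8 each carry two hydrogens and no other group.

By reaction energy is meant the difference between the reactant and the product, each at its lowest located minimum; both levels are run on one set of geometries, from B3LYP-D3(BJ)/def2-SVP; the energies are electronic, in the gas phase. The reaction energy of this step is -42.9 kcal/mol at M06-2X/def2-TZVP, -45.9 kcal/mol at ωB97M-V/def2-TZVP: a shift of -3.0 kcal/mol. For this class (124 counted steps), shifts run from -4.4 kcal/mol to -2.1 kcal/mol in eight cases of ten, with a median of -3.5 kcal/mol; this step is among those counted and lies inside that span. As to a further step of the class, the estimate of the reaction energy at ωB97M-V/def2-TZVP is the value at M06-2X/def2-TZVP less 3.5 kcal/mol, allowing 1.4 kcal/mol, that span's farthest reach from its median; the margin is on the shift between the two levels alone, not on how accurate either level is. Worked on this step, -42.9 kcal/mol less 3.5 kcal/mol makes -46.4 kcal/mol; the value computed at ωB97M-V/def2-TZVP is -45.9 kcal/mol; the difference, 0.5 kcal/mol, is inside the margin.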